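Question: for the addition of `C[N:3]=[O:4]` to `[CH2:6]=[CH:1]/[CH:2]=[CH:5]/c1ccco1`, what does "the barrier" amount to, and how does the figure depend on the way it is quoted?

Start with the drawn structures. In the diene, C5 carries a furan ring, joined through the ring carbon next to the ring oxygen, while C6 at the other end is an unsubstituted methylene group. In the partner, N3 carries a methyl group and is doubly bonded to O4. The product `C[N:3]1[CH2:6][CH:1]=[CH:2][C@@H:5](c2ccco2)[O:4]1` requires that C6-N3 forms and C5-O4 forms. C6-C1 drops to a single bond, C2-C5 drops to a single bond, N3-O4 drops to a single bond, and C1-C2 rises to a double bond. The reacting atoms form a ring of six at the transition state, which is endo.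

The forecaster reasoned that the furyl group would feed electron density into the diene and should bring the barrier down. It reasoned that the nitrogen-oxygen double bond would be weak and a ready acceptor. The forecaster assumed that turning the diene into its reactive shape would cost something. For the reaction energy it reasoned that two new single bonds should outweigh the double bonds given up, and that the lost conjugation between furan and diene would take part of the gain away.

On conventions, what follows is electronic energy at ωB97M-V/def2-TZVP on geometries from B3LYP-D3(BJ)/def2-SVP in the gas phase wherever nothing else is named, with each barrier counted from the separated molecules. The saddle point then stands for a 12.3 kcal/mol barrier in electronic energy above the separated molecules at ωB97M-V/def2-TZVP//B3LYP-D3(BJ)/def2-SVP in the gas phase. The blind forecast of 12.5 kcal/mol for the barrier in electronic energy above the separated molecules at ωB97M-V/def2-TZVP//B3LYP-D3(BJ)/def2-SVP in the gas phase lies 0.2 kcal/mol over the calculated value and counts as a hit. Turning to the two sides of the equation, the blind forecast of -29.0 kcal/mol for the reaction energy in electronic energy between the separate, relaxed molecules of the two sides at ωB97M-V/def2-TZVP//B3LYP-D3(BJ)/def2-SVP in the gas phase lies 2.1 kcal/mol over the calculated value.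

Next comes the kind of energy. With vibrations at rest included, the same saddle point has a 14.7 kcal/mol barrier in electronic energy with zero-point energy above the separated molecules at ωB97M-V/def2-TZVP//B3LYP-D3(BJ)/def2-SVP in the gas phase. The thermal step leads to a 13.7 kcal/mol barrier in enthalpy above the separated molecules at ωB97M-V/def2-TZVP//B3LYP-D3(BJ)/def2-SVP in the gas phase. Then going from electronic energy to free energy (harmonic, 1 atm) at B3LYP-D3(BJ)/def2-SVP in the gas phase raises the barrier, counted from the separated molecules, by 15.0 kcal/mol. In the treatment of low modes after Grimme, the entropy of each vibration lies between that of a harmonic oscillator and that of a free rotor, nearer the rotor the softer the vibration, while zero-point energy and enthalpy stay harmonic. With it the calculation gives a 27.8 kcal/mol barrier in free energy (low modes after Grimme, 1 atm) above the separated molecules at ωB97M-V/def2-TZVP//B3LYP-D3(BJ)/def2-SVP in the gas phase. Changing the standard state as well yields a 25.9 kcal/mol barrier in free energy (low modes after Grimme, 1 M) above the separated molecules at ωB97M-V/def2-TZVP//B3LYP-D3(BJ)/def2-SVP in the gas phase.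

Finally the level of theory: on the geometries optimised at B3LYP-D3(BJ)/def2-SVP, the saddle point's and those of the minima on both sides, the barrier in electronic energy above the separated molecules in the gas phase comes to 2.5 kcal/mol at B3LYP-D3(BJ)/def2-SVP, 8.6 kcal/mol at B3LYP/6-31G(d), 6.3 kcal/mol at B3LYP-D3(BJ)/def2-TZVP and 12.3 kcal/mol at ωB97M-V/def2-TZVP.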